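What barrier does this step have in two kinds of calculation, and what do I allow for on a next step of the same class?

Start with what is drawn: `Clc1ccc(/[CH:6]=[S+:8]/[O-:7])cc1.c1cc([C:9]#[CH:3])co1>>Clc1ccc([C@@H:6]2[S:8][O:7][C:9](c3ccoc3)=[CH:3]2)cc1`. The step drawn here, read from left to right, is a 1,3-dipolar cycloaddition of a sulfine (a thiocarbonyl oxide) to an alkyne.

Take the reacting atoms one at a time, with what sits on each of them. In the sulfine, C6 carries one hydrogen and a benzene ring, and that ring has a chlorine in the para position to C6. C6 is double-bonded to S8, which holds the formal positive charge, and S8 is single-bonded to O7, which holds the formal negative charge. The three-atom unit therefore has carbon at one end, oxygen at the other and sulfur in the middle. In the alkyne, C3 and C9 are joined by a triple bond. C3 is the terminal carbon and carries one hydrogen. C9 carries a furan ring, attached through a ring carbon that is not bonded to the furan oxygen.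

Two bonds form: C6-C3 joins the sulfine carbon to the terminal alkyne carbon, and O7-C9 joins the sulfine oxygen to the alkyne carbon that bears the furan. C6-S8 drops to a single bond, and C3-C9 drops to a double bond. At the saddle point the reacting atoms form a ring of five atoms.

The product has a new ring of five atoms, running C6, S8, O7, C9, C3, and both formal charges are gone. C6 is now a stereocentre bearing hydrogen, the chlorinated benzene ring, S8 and C3, while C9 bears the furan ring, O7 and the double bond to C3.

Geometries from B3LYP-D3(BJ)/def2-SVP; on them electronic energies in the gas phase, barriers from the separated molecules. At B3LYP/def2-SVP this step's barrier is 16.1 kcal/mol, at B3LYP-D3(BJ)/def2-SVP 8.7 kcal/mol: a move by -7.4 kcal/mol. The class's own record, 511 steps computed alike: a median move of -8.9 kcal/mol, eight of ten from -10.6 kcal/mol to -6.8 kcal/mol: this step lies inside that span. In eight of ten or more of these steps the class's median, added to the barrier at B3LYP/def2-SVP, gave the barrier at B3LYP-D3(BJ)/def2-SVP to within 2.1 kcal/mol: on a next step of the class computed alike allow for that much. Tried on this step: 7.2 kcal/mol expected, 8.7 kcal/mol found at B3LYP-D3(BJ)/def2-SVP: off by 1.5 kcal/mol, inside the allowance. Oxidised sulfur needs a larger basis than def2-SVP. B3LYP-D3(BJ)/def2-SVP puts this step's barrier too low: on the same geometries ωB97M-V/def2-TZVP gives 18.2 kcal/mol.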